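`c1ccc([N-:4][N+:7]#[CH:1])cc1.C[C:9]#[C:8]c1ccco1`

Two bonds have to be made here, C1-C8 and N4-C9, and the drawing marks none for outright breaking. The reaction as drawn is `c1ccc([N-:4][N+:7]#[CH:1])cc1.C[C:9]#[C:8]c1ccco1>>C[c:9]1[n:4](-c2ccccc2)[n:7][cH:1][c:8]1-c1ccco1`.

Read the left side atom by atom. In the nitrile imine, C1 carries a hydrogen and is drawn triple-bonded to N7, which bears a formal positive charge. N7 is joined to N4, which bears a formal negative charge and the phenyl group. In the alkyne, C8 and C9 are the two carbons of the triple bond; C9 carries the methyl group and C8 the furan ring.

On the right side, C1, N7, N4, C9 and C8 stand in one ring of five atoms, so a new ring closes. The phenyl group stays on N4, the methyl group on C9 and the furan ring on C8, and C1 keeps its hydrogen. C9 and N4 are neighbours in that ring, as are C1 and C8. C1-N7 and C8-C9 are triple bonds on the left and ring bonds on the right.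

As drawn, from left to right, this step is a 1,3-dipolar cycloaddition of a nitrile imine to an alkyne.

To follow this step, an energy scale and a measure for bonds are needed. Here, barriers are counted from the complex of the two partners; unless something else is named they are given in electronic energy, in the gas phase, at B3LYP-D3(BJ)/def2-SVP. Throughout, the bond orders are of Wiberg's kind, in the IAO basis.

The atoms to watch are the pairs C1 with C8 and N4 with C9. 2% into the stretch of the path in which the bonds change, the electronic energy at B3LYP-D3(BJ)/def2-SVP in the gas phase stands at 11.8 kcal/mol above the complex of the two partners; C1-C8 is 2.59 Å long (bond order 0.08), N4-C9 is 2.70 Å long (0.06).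

Where on the stretch does the transition state lie? The transition state comes at 19% of the stretch of the path in which the bonds change.

How high does it stand? The climb comes out as a 14.0 kcal/mol barrier in electronic energy above the complex of the two partners at B3LYP-D3(BJ)/def2-SVP in the gas phase. Beside it stands a 15.2 kcal/mol barrier in electronic energy above the complex of the two partners at ωB97M-V/def2-TZVP//B3LYP-D3(BJ)/def2-SVP in the gas phase.

The two forming bonds are C1-C8 and N4-C9. How far have they moved at the transition state? The two forming bonds have made 15% of their change in bond order at the transition state, on average: by that measure (under 40% early, over 60% late) it is early; where it lies on the way, in per cent of the stretch, is another measure. The path has a single stage.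

The next place to look is at C1-C8 and N4-C9 again, now towards the close of the stretch, with the phenyl-bearing N4 and the methyl-bearing C9 read beside C1 and C8. 98% into the stretch of the path in which the bonds change, the electronic energy at B3LYP-D3(BJ)/def2-SVP in the gas phase stands at 68.8 kcal/mol below the complex of the two partners; C1-C8 is 1.45 Å long (bond order 1.21), N4-C9 is 1.47 Å long (1.14). The point at 98% of that stretch is not the path's end: its energy stands 27.1 kcal/mol above the minimum at the product end of the path. The step has a reaction energy in electronic energy between the minima at the two ends of the path at B3LYP-D3(BJ)/def2-SVP in the gas phase that comes to -95.9 kcal/mol.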